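The groups next to the metal set the scene, and we put the whole step on the board: `[Rh+2:4]<-1<-2<-3<-4([O:6]C(=[O:3])C(C)(C)C)(<-[n:5]5c(c(=O)n6CCN(c6n5)c5c(cccc5)OC)-c5occ[cH:1]5)<-[c]5([c-]1(C)[c]2([c]3(C)[c]45C)C)C>>[Rh+2:4]<-1<-2<-3<-45(<-[O:6]=C(C(C)(C)C)[OH:3])(<-[c]6([c]1([c]2([c]3([c-]64C)C)C)C)C)<-[n:5]1c(c(=O)n2c(N(c3c(OC)cccc3)CC2)n1)-c1occ[c:1]51`. The ligands of Rh4 at the start include pentamethylcyclopentadienyl and pivalate. The third neighbour is N5, a ring nitrogen bonded to a second nitrogen in a six-membered ring. That ring carries a carbonyl and shares an edge with a five-membered ring, whose outer nitrogen bears an ortho-methoxyphenyl group. Both geometries and energies were produced by OrbMol v2, a neural network potential. Now we look for the atoms that move. The ring carbon bonded to N5 carries a furan, attached through a carbon beside the furan oxygen, and the next furan carbon along is C1, which holds H1. O3 is the second oxygen of the carboxylate, bonded to its carbon alone and free to reach across to H1. By the drawing, Rh4-C1 and H1-O3 form, and C1-H1 breaks. In the end drawing the acid stays on the metal through O6, now a carbonyl oxygen. What happens here is a metalation of an aromatic carbon by rhodium, with the proton passed to a bound carboxylate. Rh4, N5, the two carbons between them and C1 make a new five-membered ring, fused to the furan.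

The drawing leaves some things open, and we ask them in turn. Where does C1 sit before the new bond exists? The drawing leaves it out, but at the start C1 is in contact with Rh4. What is the overall charge on this cation, and what stands beside it? The complex holds one positive charge overall, and no counterion was included. How far in does the metal pull C1? At the transition state Rh4-C1 comes to 2.20 Å; it is 2.60 Å in the first minimum and 2.04 Å in the second minimum. How far has the hydrogen gone along the way? C1-H1 is 1.08 Å in the first minimum and 1.35 Å in the transition structure. At the transition state H1-O3 is 1.29 Å, in the second minimum 0.98 Å. Does it travel in a straight line between carbon and oxygen? The angle C1-H1-O3 is 169° in the transition state. Does the nitrogen hold its place on the metal? Rh4-N5 stands at 2.09 Å at the saddle, against 2.09 Å in the first minimum and 2.10 Å in the second minimum. The angle N5-Rh4-C1 is 79° in the transition state and 78° in the second minimum. What happens at the carboxylate oxygen on the metal? Rh4-O6 goes from 2.06 Å in the first minimum to 2.10 Å at the saddle point and to 2.17 Å in the second minimum. The angle O6-Rh4-C1 is 97° at the transition state.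

Where do we start counting? The barrier counts from the form with one free carboxylate arm, not from the chelate. OrbMol v2 was fitted to ωB97M-V/def2-TZVPD; a small network trained at this level on similar steps corrected the electronic energies. The electronic energies include no zero-point energy, and a hydrogen moves in this step. The measure is gas-phase electronic energy, from the first minimum. On that scale we read a climb of 10.9 kcal/mol to the saddle point. The path began from one starting conformer. The second minimum sits 2.8 kcal/mol below the first. This is a single step of the cycle, from a complex taken as already formed.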